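`FC(F)[C:6]#[N+:3][S-:4].C[C:9](C)=[CH:5]C=O`

Both reactions start from `FC(F)[C:6]#[N+:3][S-:4]`. C6 bears the difluoromethyl group and is joined to N3, and N3 is joined to S4. The other partner is an alkene with two methyl groups on C9 and one group on C5: formyl in `C[C:9](C)=[CH:5]C=O`, ethoxy in `CCO[CH:5]=[C:9](C)C`. That group on C5 is the one change. In the formyl member a carbonyl carbon is bonded directly to C5; in the ethoxy member it is an oxygen. Everything else is shared.

C5 is itself a reacting atom, not a bystander. C6-C9 forms, S4-C5 forms, C6-N3 drops to a double bond, and C9-C5 drops to a single bond. The product as drawn has a five-membered ring. The changed group stays on its carbon, right beside the ring sulfur, and the two methyl groups stay on the neighbouring ring carbon.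

The forecaster reasoned that the difluoromethyl group would pull density from C6 and make that carbon the electrophilic end. It expected the ethoxy group to donate into the double bond and make C9 the nucleophilic site, a close match for C6. It expected the formyl group to withdraw density and leave C9 electrophilic too. The transition state should then need more distortion. It thought conjugation of the carbonyl with the alkene would add to the cost in the formyl member. The forecaster concluded that the ethoxy member would have the lower barrier and put a figure on the gap.

Energies to begin with: energies are given in electronic energy at ωB97M-V/def2-TZVP//B3LYP-D3(BJ)/def2-SVP in the gas phase, unless something else is named, and a barrier is counted from the separated molecules. The blind forecast that the ethoxy member would have the lower barrier holds: the barrier in electronic energy above the separated molecules at ωB97M-V/def2-TZVP//B3LYP-D3(BJ)/def2-SVP in the gas phase for the formyl member, 7.7 kcal/mol, is higher than that for the ethoxy member, 5.3 kcal/mol. The blind forecast of 5.0 kcal/mol for the gap by which the ethoxy member would lie below the other, both barriers taken in electronic energy above the separated molecules at ωB97M-V/def2-TZVP//B3LYP-D3(BJ)/def2-SVP in the gas phase, came out 2.6 kcal/mol too large. In the calculation, the barrier in electronic energy above the separated molecules at ωB97M-V/def2-TZVP//B3LYP-D3(BJ)/def2-SVP in the gas phase of the ethoxy member lies 2.4 kcal/mol below that of the formyl member. For comparison, the barrier in electronic energy above the separated molecules at B3LYP-D3(BJ)/def2-SVP in the gas phase for the ethoxy member, -2.2 kcal/mol, is lower than that for the formyl member, 2.2 kcal/mol.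

Now the transition states, bond by bond. The charges are IAO charges and the bond orders are of Wiberg's kind, in the IAO basis, at B3LYP-D3(BJ)/def2-SVP. The bond to ask about straight away is S4-C5, on the carbon that carries the group: the share of its change in bond order that S4-C5 has made at the transition state of the formyl member, 22%, is larger than that at the transition state of the ethoxy member, 16%. The next one is C6-C9, with C9 right beside C5. The two members are about the same in the share of its change in bond order that C6-C9 has made and the charge on C6, all at the transition state. For the position along the path, the transition state is early in both members.

At the product end of the step, the reaction energy in electronic energy between the separate, relaxed molecules of the two sides at ωB97M-V/def2-TZVP//B3LYP-D3(BJ)/def2-SVP in the gas phase for the formyl member, -56.6 kcal/mol, is higher than that for the ethoxy member, -59.6 kcal/mol.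

Back at the transition state, on C5, the carbon with the group on it, the charge on C5 at the transition state of the formyl member, -0.20 e, is more negative than that at the transition state of the ethoxy member, 0.09 e. Its neighbour C9 comes next: the charge on C9 at the transition state of the ethoxy member, -0.03 e, is more negative than that at the transition state of the formyl member, 0.06 e. At S4, partner of C5 in the new bond, the charge on S4 at the transition state of the formyl member, 0.12 e, is more positive than that at the transition state of the ethoxy member, -0.07 e.

Does the charge on S4 go along with the barrier in this pair?

In this pair the lower barrier in electronic energy above the separated molecules at ωB97M-V/def2-TZVP//B3LYP-D3(BJ)/def2-SVP in the gas phase goes with the more negative charge on S4 at the transition state.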